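The forecaster thought of charge on seeing `c1(C[N:4]2CCN(c3c(Br)c(=O)[nH]nc3)CCC2)c(cccc1)C.c1(ccc([CH2:6][Br:7])cc1)F>>Cc1ccccc1C[N@+:4]1([CH2:6]c2ccc(F)cc2)CCCN(c2cn[nH]c(=O)c2Br)CC1.[Br-:7]`. In kind, the step is a substitution of halide by a tertiary amine. In the substrate, N4 sits in a seven-membered ring that holds a second nitrogen, and N4 carries a benzyl group with a methyl group on its aromatic ring. In the fluorobenzyl bromide, C6 is a methylene carbon that joins Br7 to a fluorinated aromatic ring. The bond N4-C6 forms and the bond C6-Br7 breaks. In the product, N4 bears a positive charge and Br7 stands apart as bromide.

The forecaster reasoned that a neutral N4 attacking C6 from the rear would create a cation and an anion from two neutral molecules. It expected those separating charges to find relief only within the ion pair and in the polarisability of the large substrate. C6 should be a good target because the aromatic ring beside it would conjugate with that carbon. Bromide should be a good leaving group, and N4 was thought to be a fairly basic amine. The ortho-methylbenzyl group on N4 should raise the barrier and discourage a short forming bond. Contact between the two aromatic rings should offset part of that penalty. The forecaster reasoned that bringing two molecules together would add a further cost in free energy. For the geometry, the forecaster pictured a late, charge-separated transition state with the carbon-bromine bond clearly stretched. The forming bond was thought to be clearly longer than in the product, with the benzylic stabilisation and the ortho-methylbenzyl group keeping it slightly loose.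

Behind structures and energies stands the neural network potential OrbMol v2. The measure is gas-phase free energy (low modes treated after Grimme, 1 atm and 298 K), from the separated molecules, unless noted.

How high is the climb? The computation returns a barrier of 36.8 kcal/mol. The blind guess of 28.0 kcal/mol for the barrier came out 8.8 kcal/mol too low. The barrier comes from one initial conformer.

Now the forming bond. The product has N4-C6 measuring 1.53 Å at the end of the path, and the saddle point has N4-C6 at 2.01 Å at the saddle. The guess of 2.08 Å for N4-C6 came out 0.07 Å too long.

GFN2-xTB yielded charges and Wiberg bond orders. The two changing bonds appear at the transition state as N4-C6 with a bond order of 0.35 in the transition structure and C6-Br7 with a bond order of 0.45. The three reacting atoms there make an angle N4-C6-Br7 of 164° in the transition state. As for the two partners, the substrate has given up charge at the saddle point, and the fluorobenzyl bromide has taken up charge at the saddle point.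

The leaving side is the remaining question. The reactant shows C6-Br7 of length 1.96 Å at the start of the path, and the saddle point shows C6-Br7 measuring 2.58 Å at the saddle point. The guess of 2.52 Å for C6-Br7 lay 0.06 Å too short. The potential stands in for ωB97M-V with def2-TZVPD.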